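`C[N:4]([C:6]#N)[C-:2]=[NH2+:9]>>C/[N:4]=[C:2](/[C:6]#N)[NH2:9]` is a shift of a cyano group. As drawn, the starting molecule has a central nitrogen that carries a methyl group, a cyano group and a carbon with a formal negative charge, itself double-bonded to a cationic amino nitrogen. The product is an amidine with a methylimino group, an amino group and the cyano group all on one carbon. C2-C6 forms and N4-C6 breaks.

Atom by atom, the IAO charge, at B3LYP-D3(BJ)/def2-SVP, in e at the reactant end of the path, then at the transition state, then at the product end: N9 -0.39, -0.42, -0.48; C2 -0.10, 0.11, 0.23; C6 0.22, 0.16, 0.12; N4 -0.12, -0.18, -0.31. C2 is the carbon drawn as the anion, placed between the amino nitrogen and the methyl-bearing nitrogen, and the largest shift toward positive charge among the labelled atoms on the way to the transition state is C2's: 0.21 e. About half of the shift in charge on the labelled atoms is done by the transition state.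

Bond by bond, the Wiberg order (IAO basis, at B3LYP-D3(BJ)/def2-SVP) at the reactant end of the path, the transition state, the product end: C2-C6 0.01, 0.74, 1.03; N4-C6 1.13, 0.71, 0.03; C2-N9 1.51, 1.35, 1.16; C2-N4 1.25, 1.35, 1.72. C6 is the cyano carbon, which leaves the methyl-bearing nitrogen N4 for the neighbouring carbon C2, and these three atoms make up the ring of the transition state. For the two bonds to the cyano carbon, at the transition state C2-C6, which forms, has gone through 72% of its change in bond order, the most among the bonds that form or break, and N4-C6, which breaks, through 38%, the least. Over the bonds that form or break (C2-C6 and N4-C6), and not over those that only change their order, the synchronicity at the transition state comes to 0.70; at 1 all of them would have gone through the same share of their change in bond order. C2 holds two neighbours in the starting drawing and three in the amidine. Added up over the changing bonds that end at one atom, the Wiberg orders at the reactant end of the path, at the transition state and at the product end come to: C2 (C2-C6, C2-N9 and C2-N4): 2.77, 3.44, 3.91, at the transition state neither lowest nor highest by as much as 0.10.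

For this migration of the cyano group the calculation gives a barrier of 42.7 kcal/mol in electronic energy above the minimum at the reactant end of the path at ωB97M-V/def2-TZVP//B3LYP-D3(BJ)/def2-SVP in the gas phase.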